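`C=CC[N+:3](=[CH2:1])[O-:2].C[C:4]#[CH:7]>>C=CC[N:3]1[CH2:1][C:4](C)=[CH:7][O:2]1`

`C=CC[N+:3](=[CH2:1])[O-:2].COC[C:4]#[CH:7]>>C=CC[N:3]1[CH2:1][C:4](COC)=[CH:7][O:2]1`

The pair shown is made of two reactions of a single class: from left to right as drawn, a 1,3-dipolar cycloaddition of a nitrone to an alkyne each time.

The methyl member and the methoxymethyl member share one left-hand partner, the nitrone `C=CC[N+:3](=[CH2:1])[O-:2]`: N3 carries a formal positive charge, an allyl group, a double bond to the methylene carbon C1 and a single bond to O2, which carries a formal negative charge. The other molecule on the left-hand side is a terminal alkyne, `C[C:4]#[CH:7]` in the methyl member and `COC[C:4]#[CH:7]` in the methoxymethyl member, with a triple bond between C4 and the terminal carbon C7. Each right-hand side is one neutral molecule, `C=CC[N:3]1[CH2:1][C:4](C)=[CH:7][O:2]1` in the methyl member and `C=CC[N:3]1[CH2:1][C:4](COC)=[CH:7][O:2]1` in the methoxymethyl member, built around a five-membered ring of N3, C1, C4, C7 and O2. The right-hand side has two bonds that the left-hand side has not: C1-C4 and O2-C7 form. C1-N3 drops to a single bond, and C4-C7 drops to a double bond. The formal charges on N3 and O2 are gone. No two atoms bonded on the left-hand side are parted on the right-hand side. The one group that is changed is the group on C4: a methyl group in the methyl member, a methoxymethyl group in the methoxymethyl member. On each side it sits directly on C4, an atom whose bonds change, and the ether oxygen of the methoxymethyl group stands one carbon away from C4.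

Reaction energies are ranked with their signs, the more negative being the lower, and not ranked at 1.0 kcal/mol or less apart; only the medium changes; the reaction energies stay electronic and at B3LYP-D3(BJ)/def2-SVP; a reaction energy is, for both members, the difference between the separate, relaxed molecules of the two sides, left-hand side subtracted from right-hand side; the same structures, those optimised in the gas phase, are used in both media.

Taken in the gas phase, the reaction energy is -49.0 kcal/mol in the methyl member's case and -52.8 kcal/mol in the methoxymethyl member's: a difference of 3.8 kcal/mol, and the methoxymethyl member lies lower.

In a conductor-like polarizable continuum model of acetonitrile the reaction energy of the methyl member is -43.8 kcal/mol and that of the methoxymethyl member -47.9 kcal/mol; the methoxymethyl member's reaction energy is the lower of the two, by 4.1 kcal/mol.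

Run the methoxymethyl member's reaction forwards and the methyl member's backwards, on paper: the energy of that exchange is the methoxymethyl member's reaction energy less the methyl member's.

As the medium changes, the methyl member's reaction energy shifts by +5.2 kcal/mol, the methoxymethyl member's by +4.9 kcal/mol; the difference was -3.8 kcal/mol and becomes -4.1 kcal/mol: a change of 0.3 kcal/mol.

From 307 reactions of this class 301 pairs were formed and counted: one reaction energy shifts by 5.4 kcal/mol and a pair's difference by 0.4 kcal/mol (median sizes); in eight pairs out of ten the difference changes by 1.0 kcal/mol at most; 193 pairs can be ranked in the gas phase, and in the conductor-like model of acetonitrile the ranking is unchanged in 174, reversed in none and lost, as too close, in 19; this pair is part of that count.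

In the case of one more pair from this class, carry the difference in the gas phase over unchanged; eight times out of ten the difference in the conductor-like model of acetonitrile lies within 1.0 kcal/mol of that; in 174 of the 193 ranked pairs the lower member stays the same; one reaction energy alone shifts by 5.4 kcal/mol in the median, at least double the 0.4 kcal/mol of a difference; what is measured is the change of medium, not the error of the continuum model.

This pair: a change of 0.3 kcal/mol in the difference, within the 1.0 kcal/mol that covers eight pairs in ten; the methoxymethyl member stays the lower member, in the gas phase and in the conductor-like model of acetonitrile.

How often such an estimate holds was counted on some computed cases of the class; for further cases it may hold less often.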